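The first thing to catch the eye in `COc1ccccc1[C:4](=[CH2:3])[CH2:5][O:2][C:8](C)=[S:6]>>COc1ccccc1[C:4]([CH2:3][S:6][C:8](C)=[O:2])=[CH2:5]` is the exchange at C8, which carries a double bond to sulfur on the left and a double bond to oxygen on the right. The step drawn here, read from left to right, is a concerted [3,3] rearrangement of an O-allylic thiono compound to the S-allylic thiolo compound. As drawn, S6-C3 forms and O2-C5 breaks; S6-C8 drops to a single bond and C8-O2 rises to a double bond, while C4-C3 drops to a single bond and C5-C4 rises to a double bond. The aryl ring with its methoxy group stands on C4.

The forecaster reasoned that this trade of double bonds gives the step a strong driving force. A step with such a driving force should have its transition state on the reactant side, and the forecaster concluded that it would be early. The breaking O2-C5 bond should then be stretched only moderately. The forecaster reasoned that sulfur is large and that its bonds to carbon are intrinsically long, so the forming S6-C3 bond should still be long at the transition state. The forecaster mistakenly expected the aryl group on C4 to delocalize some charge at the transition state; an allylic charge lies on the end carbons and does not spread into a group on the middle carbon, here C4. On the forecaster's premise, the aryl group should lower the barrier a little. The methyl group on C8 should add a slight stabilization, and the barrier should then lie a little under the normal value for an allyl shift from oxygen to sulfur.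

In the optimised structure the transition state is a chair: the six atoms of the ring in which the bonds form and break lie roughly as in the chair form of cyclohexane. The breaking bond starts from O2-C5 measuring 1.43 Å at the reactant end of the path. The computed geometry then has O2-C5 measuring 1.90 Å at the transition state. The forecast of 2.02 Å for O2-C5 was 0.12 Å too long, which counts as a hit.

The forming bond ends with S6-C3 measuring 1.84 Å at the product end of the path. Its partner in the saddle-point geometry is S6-C3 measuring 2.57 Å at the transition state. The forecast of 2.58 Å for S6-C3 was 0.01 Å too long, which counts as a hit.

How much of the bonding has changed by this point? The charges are IAO charges and the bond orders are of Wiberg's kind, in the IAO basis, at B3LYP-D3(BJ)/def2-SVP. The two bonds drawn as forming and breaking stand at a bond order of 0.30 for S6-C3 at the transition state and a bond order of 0.43 for O2-C5. Within the thiocarbonyl unit the computed values are a bond order of 1.44 for C8-O2 and a bond order of 1.41 for S6-C8. The allyl unit shows a bond order of 1.31 for C5-C4 and a bond order of 1.52 for C4-C3. The oxygen carries -0.29 e on O2 at the reactant end of the path, and then -0.39 e on O2 at the transition state. The sulfur carries -0.18 e on S6 at the reactant end of the path, and then -0.18 e on S6 at the transition state.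

Where, then, does the transition state stand on the path? Along the path the bonds change in one stage. S6-C3 has covered 31% of the way to its product bond order at the transition state, and O2-C5 has covered 53% of the way to its product bond order. At the transition state, O2-C5 is further along than S6-C3, with a synchronicity of 0.73 at the transition state. The two forming and breaking bonds have made 42% of their change in bond order on average at the transition state. The blind forecast that the transition state would be early does not hold: the transition state is central.

That leaves the energies. The level is PBE0-D3(BJ)/def2-TZVP//B3LYP-D3(BJ)/def2-SVP in the gas phase and the energies are given in electronic energy, unless something else is named; a barrier is counted from the reactant at its lowest located minimum. For the step as a whole the calculation gives a reaction energy in electronic energy between the separate, relaxed molecules of the two sides at PBE0-D3(BJ)/def2-TZVP//B3LYP-D3(BJ)/def2-SVP in the gas phase that comes to -15.2 kcal/mol. The climb to the transition state is a barrier in electronic energy above the reactant at its lowest located minimum at PBE0-D3(BJ)/def2-TZVP//B3LYP-D3(BJ)/def2-SVP in the gas phase that comes to 31.0 kcal/mol. The blind forecast of 24.0 kcal/mol for the barrier in electronic energy above the reactant at its lowest located minimum at PBE0-D3(BJ)/def2-TZVP//B3LYP-D3(BJ)/def2-SVP in the gas phase was 7.0 kcal/mol too low.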